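What does it cost an aryl radical to reach the alkene of its own side chain? Here is the step as drawn: `c1cccc(-n2nc(C)c(C#N)c2/C=C/c2cc(Cl)c(c(N(C[CH:7]=[CH2:5])C(CC)=O)[c:1]2)O)c1>>C(/c1c(C#N)c(C)nn1-c1ccccc1)=C\c1cc(Cl)c(O)c2[c:1]1[C@H:7](CN2C(CC)=O)[CH2:5]`. The reaction is a five-membered ring closure by an aryl radical on an allyl group.

Begin with the left side. C1 is the radical carbon of the benzene ring. One neighbour of C1 bears the nitrogen, which carries a propanoyl group and the allyl group. The other neighbour bears the alkenyl chain to the pyrazole with its cyano group. The hydroxyl group and the chlorine stand on two further ring carbons.

Which bonds change? C7-C1 forms, joining C1 to the inner alkene carbon. C5-C7 becomes single, and C5 becomes a radical methylene end outside the new ring. No bond breaks as drawn.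

What is the alkene bond like on the left? The alkene has C5-C7 of length 1.32 Å at the path's start. Now the saddle point: how close are C7 and C1 there, and what has become of the alkene bond? The calculation shows a C7-C1 separation of 2.31 Å at the transition state, alongside C5-C7 measuring 1.35 Å in the transition state. And on the right of the arrow? The new ring shows C7-C1 of length 1.52 Å at the path's product end, with C5-C7 measuring 1.48 Å at the product end of the path.

Now for the price. Behind both energies and geometries stands OrbMol v2, which is a neural network potential. For the energies, the zero is the starting minimum, in gas-phase free energy (Grimme's treatment of low modes, 298 K, 1 atm). What, then, does the aryl radical pay? It faces a 2.7 kcal/mol barrier. And where does the step come out? You find a reaction energy that comes to -32.8 kcal/mol between the minima at either end. One initial conformer lies behind the barrier. The potential approximates ωB97M-V/def2-TZVPD.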